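The bonds to be made and broken are read from the reaction as drawn: `CC(C)Oc1cccc([C:10]2=[CH:9][C:8](=[O:3])[C:1](=[O:5])[O:4]2)c1>>CC(C)Oc1cccc([C:10]([CH:9]=[C:8]=[O:3])=[O:4])c1.[C-:1]#[O+:5]`. The step drawn here, read from left to right, is a loss of carbon monoxide from a furan-2,3-dione to an alpha-oxoketene. Two bonds break, O4-C1 and C1-C8, and both end at C1. No bond appears between atoms that are unconnected on the reactant side; the new features of the product side are multiple bonds between atoms already joined. The reactant is a neutral five-membered ring of four carbons, C1, C8, C9 and C10, and one oxygen, O4. C1 and C8 are adjacent carbonyl carbons, bearing O5 and O3 respectively. C9 carries one hydrogen, and C10 carries a benzene ring with an isopropoxy group in the meta position. The product side holds two molecules. One is the open-chain alpha-oxoketene, in which C10 is a ketone carbon with O4 as its oxygen, and C8 is the central carbon of the ketene unit, which ends in O3. The other is carbon monoxide, made of C1 and O5 alone and drawn with a formal negative charge on C1 and a formal positive charge on O5. In the drawing, O4-C10 rises to a double bond, C8-C9 rises to a double bond, C1-O5 rises to a triple bond, and C9-C10 drops to a single bond. In this class one molecule becomes two; a single level serves throughout, B3LYP-D3(BJ)/def2-SVP in the gas phase, for geometries and harmonic frequencies too; the two reaction energies told here are taken between the separate, relaxed molecules of the two sides, as the product side's energy less the reactant side's. The correction of this step is -4.5 kcal/mol: its reaction energy is 23.5 kcal/mol in electronic energy and 19.0 kcal/mol with zero-point energy. The correction is a change in zero-point energy, the energy that every vibration keeps even at absolute zero: one molecule ends as two, so some vibrations have turned into free motion, and the product side holds less zero-point energy. Across all classes, over 8,144 computed steps in which one molecule becomes two (none larger than 24 non-hydrogen atoms), the median correction is -3.8 kcal/mol, four in five from -5.0 kcal/mol to -2.4 kcal/mol; for a step whose class is not counted, that gives: electronic reaction energy less 3.8 kcal/mol, margin 1.4 kcal/mol. Set apart as this class, 350 counted steps show a median correction of -4.3 kcal/mol, with -4.5 kcal/mol to -3.9 kcal/mol for four in five; this step's own correction lies at the lower end of that range. The reaction energy with zero-point energy of a further step of this class is estimated by its electronic reaction energy less 4.3 kcal/mol, the margin being 0.4 kcal/mol, as far as that range reaches from the median; both margins are on the correction between the two kinds of energy, neither on the level's own error. The coarser rule, worked on this step, gives 19.7 kcal/mol where the calculation has 19.0 kcal/mol: 0.7 kcal/mol apart, inside the coarser rule's margin of 1.4 kcal/mol. Worked with the class's median, 23.5 kcal/mol less 4.3 kcal/mol comes to 19.2 kcal/mol, 0.2 kcal/mol from the computed 19.0 kcal/mol, inside the class's margin of 0.4 kcal/mol; on this step the class's rule is the closer of the two. This step's electronic reaction energy is better taken from ωB97M-V/def2-TZVP, which on the same geometries gives +15.3 kcal/mol.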